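`C=[C:2]([CH:4]=O)/[C:6](N)=[CH:7]\N`

Before trusting any number, look at what the drawing alone commits us to. Four carbon atoms make up the ring in which the bonds change: C2, C4, C7 and C6. In the reactant `C=[C:2]([CH:4]=O)/[C:6](N)=[CH:7]\N` three of the four edges of that ring are already bonds. C4, the carbon of the aldehyde group, hangs on C2; C2 is joined to C6; C6 is double-bonded to C7, and each of these two carries an amino group. C2 also holds a double bond to a terminal methylene carbon outside the ring. The fourth edge, between C4 and C7, is open.

In the product `C=[C:2]=[C:6](N)[CH:7](N)[CH:4]=O` the aldehyde group has changed its seat. C4-C7 forms, C2-C4 breaks. C6-C2 rises to a double bond, so C2 now holds two double bonds in a row, and C6-C7 drops to a single bond. The whole change is written `C=[C:2]([CH:4]=O)/[C:6](N)=[CH:7]\N>>C=[C:2]=[C:6](N)[CH:7](N)[CH:4]=O`.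

So much for the drawing. What has to be known next? Where do C4 and C7 stand at the start of the stretch in which the bonds change, and what has the molecule paid by then? Where on that stretch does the transition state lie, and how high is it? Does the migration pass through one stage or through several? What do the two bonds to C4 look like at the far end?

Two conventions must be fixed, or the numbers mean nothing. On energies, what follows is electronic energy at B3LYP-D3(BJ)/def2-SVP in the gas phase wherever nothing else is named, with each barrier counted from the minimum at the reactant end of the path. On bonding, the bond orders are of Wiberg's kind, in the IAO basis.

Now the reactant end, with an eye on the open edge of the ring and on the bond that still holds the aldehyde carbon. 1% into the stretch of the path in which the bonds change, the electronic energy at B3LYP-D3(BJ)/def2-SVP in the gas phase stands at 17.1 kcal/mol above the minimum at the reactant end of the path; C4-C7 is 2.86 Å long (bond order 0.03), C2-C4 is 1.51 Å long (0.96).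

The next thing to ask is where the top of the path lies. According to the calculation, the transition state comes at 64% of the stretch of the path in which the bonds change. What does the aldehyde carbon, held between its old and its new partner, look like there? 64% into the stretch of the path in which the bonds change, the electronic energy at B3LYP-D3(BJ)/def2-SVP in the gas phase stands at 62.2 kcal/mol above the minimum at the reactant end of the path; C4-C7 is 1.85 Å long (bond order 0.54), C2-C4 is 1.89 Å long (0.53). As a verdict on its place, judged by how far the bond changes have come, the transition state is central.

A sceptic also asks how each of the two bonds to C4 is paced along the path. For the new bond, C4-C7 reaches half of its change at 61% of the stretch of the path in which the bonds change. For the old one, C2-C4 reaches half of its change at 64% of that stretch. As to the number of stages, the path has a single stage.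

How high is the top, then? The path's own answer is a barrier of 62.2 kcal/mol in electronic energy above the minimum at the reactant end of the path at B3LYP-D3(BJ)/def2-SVP in the gas phase. A single method deserves a cross-check, and a second energy on the same geometry yields a barrier of 59.9 kcal/mol in electronic energy above the minimum at the reactant end of the path at ωB97M-V/def2-TZVP//B3LYP-D3(BJ)/def2-SVP in the gas phase.

What remains is the product end. The points to inspect are the same two distances from C4, one to C7 and one to C2, and the energy the molecule still carries there. 99% into the stretch of the path in which the bonds change, the electronic energy at B3LYP-D3(BJ)/def2-SVP in the gas phase stands at 35.1 kcal/mol above the minimum at the reactant end of the path; C4-C7 is 1.57 Å long (bond order 0.89), C2-C4 is 2.50 Å long (0.08).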